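The forecaster could see the two drawn structures, the list of bonds that change, the level of theory and the medium; it could see no energy, no length and no bond order from the calculation. The reactant is the open-chain dialdehyde `O=[CH:6][CH2:4]C[CH:8]=[O:2]`, the product the cyclopropyl formate `O=[CH:6][O:2][CH:8]1C[CH2:4]1`. Reading one drawing against the other gives the whole bookkeeping. The methylene carbon C4 carries the formyl carbon C6 in the reactant and is attached to C8 in the product. The oxygen O2 belongs to the other aldehyde group in the reactant and links C8 to C6 in the product. C4-C6 breaks, C4-C8 forms and C6-O2 forms, while C8-O2 drops to a single bond. The product contains a ring of three carbon atoms, and the formyl group has moved from carbon to oxygen. The reacting atoms C4, C6, O2 and C8 form a ring of four atoms at the saddle point.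

From these structures the forecaster reasoned toward a barrier. It reasoned that the formyl carbon would have to swing across to the oxygen while still partly attached to the methylene carbon. The new carbon-carbon bond was expected to close across a chain that must bend back on itself. The forecaster assumed that the gas phase would offer neither polar nor radical stabilisation, since it pictured the migrating formyl unit as neutral and, mistakenly, the methylene carbon as unactivated, though in the reactant that carbon is α to the formyl group. The forecaster concluded that a rearrangement with several bonds reorganising at once in a compact geometry should cost more than an ordinary pericyclic step. For the geometry, the forecaster pictured the breaking bond as clearly stretched at the saddle point. The forming carbon-carbon bond was expected to be partial to a like degree and somewhat the longer of the two. With bonds made and unmade in balance, the transition state should then stand in the middle of the path.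

The calculated structure comes before the energy. The optimised saddle point carries a single imaginary frequency of 712i cm-1, and along the path the bonds change in one stage. The breaking bond starts with C4-C6 measuring 1.52 Å at the reactant end of the path, and the saddle point has C4-C6 measuring 2.08 Å at the transition state. On this distance, the forecast of 2.05 Å for C4-C6 is 0.03 Å shorter than the calculated value and counts as a hit. The ring-closing contact is the next to be examined: the optimised geometry shows C4-C8 measuring 1.83 Å, against C4-C8 measuring 1.50 Å at the product end of the path. The blind forecast of 2.15 Å for C4-C8 at the transition state is 0.32 Å longer than the calculated value. The third contact, between the formyl carbon and the oxygen, appears with C6-O2 measuring 1.80 Å, and the product has C6-O2 measuring 1.34 Å at the product end of the path.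

Lengths of bonds between different elements are awkward to set side by side, and bond orders give a common scale. As a convention, the bond orders are of Wiberg's kind, in the IAO basis and the charges are IAO charges, at B3LYP-D3(BJ)/def2-SVP. At the saddle point the computed wavefunction yields a C4-C6 bond order of 0.39 at the transition state and a C8-O2 bond order of 1.23. For the two new bonds, the bond order of C4-C8 at the transition state, 0.44, and that of C6-O2, 0.41, are about the same. Expressed as progress, C4-C6 has made 61% of its change in bond order at the transition state, and C6-O2 has made 37% of its change in bond order. For the ring-closing bond, C4-C8 has made 44% of its change in bond order. Over all of them, the three forming and breaking bonds have made 47% of their change in bond order on average. As to where the saddle point stands on the path, the blind forecast that the transition state would be central holds: the transition state is central.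

The charges tell how the electrons move within the four-atom ring. The oxygen passes from a charge of -0.37 e on O2 at the reactant end of the path to a charge of -0.49 e on O2 at the transition state. The formyl carbon goes from a charge of 0.28 e on C6 at the reactant end of the path to a charge of 0.34 e on C6 at the transition state.

What remains is the energy. The convention is this: unless something else is named, an energy here is an electronic energy at M06-2X/def2-TZVP on geometries from B3LYP-D3(BJ)/def2-SVP in the gas phase, and a barrier is counted from the minimum at the reactant end of the path. The two ends of the path are separated by a reaction energy of 1.8 kcal/mol in electronic energy between the minima at the two ends of the path at M06-2X/def2-TZVP//B3LYP-D3(BJ)/def2-SVP in the gas phase. For the height of the saddle point, the geometry level itself gives a barrier of 73.7 kcal/mol in electronic energy above the minimum at the reactant end of the path at B3LYP-D3(BJ)/def2-SVP in the gas phase. A single-point evaluation with a second functional yields a barrier of 71.9 kcal/mol in electronic energy above the minimum at the reactant end of the path at ωB97M-V/def2-TZVP//B3LYP-D3(BJ)/def2-SVP in the gas phase. The reference value of this account is a barrier of 69.9 kcal/mol in electronic energy above the minimum at the reactant end of the path at M06-2X/def2-TZVP//B3LYP-D3(BJ)/def2-SVP in the gas phase. The blind forecast of 64.0 kcal/mol for the barrier in electronic energy above the minimum at the reactant end of the path at M06-2X/def2-TZVP//B3LYP-D3(BJ)/def2-SVP in the gas phase lies 5.9 kcal/mol under the calculated value.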